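The forecaster could see the structures and the bonds that change, and it could see no number from the calculation. The reaction as drawn is `Clc1ccc([CH:8]=[N+:5]=[N-:1])cc1.C[C:9]#[C:3]C=O>>C[C:9]1=[C:3](C=O)[C@@H:8](c2ccc(Cl)cc2)[N:5]=[N:1]1`. As drawn, from left to right, this step is a 1,3-dipolar cycloaddition of a diazo compound to an alkyne. Partner A is `[N-:1]=[N+:5]=[CH:8]c1ccc(Cl)cc1`, which bears N1, N5 and C8, and partner B is `C[C:9]#[C:3]C=O`, which bears C3 and C9.

What can be read off the drawing? C8 is the carbon end of the diazo unit, and it carries a hydrogen and the chlorophenyl group. N1 is the terminal nitrogen, and N5 stands between N1 and C8. In partner B the triple bond joins C3 and C9. C3 bears the aldehyde group and C9 bears the methyl group. Two bonds form, C8-C3 and N1-C9, and they close a ring of five atoms: C8, N5, N1, C9 and C3. C8-N5 drops to a single bond. The triple bond C3-C9 is drawn as a double bond in the product. The aldehyde group and the chlorophenyl group stay outside the new ring as substituents.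

What barrier should such a pair have? The forecaster reasoned that C8 would be the nucleophilic end of the dipole. It expected the aldehyde to make the alkyne electron-poor, so that the dipole would donate into the alkyne. The forecaster reasoned that C8 would attach to the carbon next to the carbonyl and pass over the more electrophilic C9. It judged this the less favoured sense of addition. The barrier should therefore sit above that of the opposite sense. The forecaster expected the barrier to stay accessible because both partners would be well polarised and the ring closure strongly exothermic.

How long should the new bonds be at the transition state? The forecaster reasoned that the aryl group would keep C8 the leading nucleophile. It expected C8-C3 to be the shorter of the two new bonds, with both of them still long.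

And what should the transition state look like? The strongly exothermic ring closure should place it early on the path. The alkyne should be only mildly bent at that point.

How high is the climb, then? Energies are given in electronic energy at ωB97M-V/def2-TZVP//B3LYP-D3(BJ)/def2-SVP in the gas phase and a barrier is counted from the separated molecules, unless something else is named. The calculation gives an 11.8 kcal/mol barrier at ωB97M-V/def2-TZVP//B3LYP-D3(BJ)/def2-SVP in the gas phase, in electronic energy, above the separated molecules. The blind forecast of 14.5 kcal/mol for the barrier in electronic energy above the separated molecules at ωB97M-V/def2-TZVP//B3LYP-D3(BJ)/def2-SVP in the gas phase came out 2.7 kcal/mol too high.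

What does the step as a whole amount to? Its balance is a -55.6 kcal/mol reaction energy at ωB97M-V/def2-TZVP//B3LYP-D3(BJ)/def2-SVP in the gas phase, in electronic energy, between the separate, relaxed molecules of the two sides. The path has a single stage.

Now the two new bonds at the saddle point. The optimised structure has C8-C3 at 2.21 Å at the transition state. The forecast of 2.25 Å for C8-C3 came out 0.04 Å too long, which counts as a hit. The second new bond stands at N1-C9 at 2.33 Å. The forecast of 2.45 Å for N1-C9 came out 0.12 Å too long, which counts as a hit. The finished ring has C8-C3 at 1.50 Å at the product end of the path and N1-C9 at 1.44 Å.

What do the frontier orbitals of the two molecules look like? Partner A has the HOMO of partner A at -5.7 eV at B3LYP-D3(BJ)/def2-SVP and the LUMO of partner A at -1.8 eV at B3LYP-D3(BJ)/def2-SVP. Partner B has the HOMO of partner B at -7.4 eV at B3LYP-D3(BJ)/def2-SVP and the LUMO of partner B at -1.8 eV at B3LYP-D3(BJ)/def2-SVP. The gap from the HOMO of partner B to the LUMO of partner A at B3LYP-D3(BJ)/def2-SVP, 5.5 eV, is larger than the gap from the HOMO of partner A to the LUMO of partner B at B3LYP-D3(BJ)/def2-SVP, 3.9 eV.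

Next, the charges of the two partners. Bond orders are Wiberg bond orders in the IAO basis and charges are IAO charges, at B3LYP-D3(BJ)/def2-SVP. Partner A has given up 0.12 e of charge at the transition state, and partner B has taken up 0.12 e of charge at the transition state.

How far have the bonds come at that point? The bond order of C8-C3 at the transition state, 0.29, and that of N1-C9, 0.25, are about the same. C8-C3 has covered 30% of the way to its product bond order at the transition state, and N1-C9 has covered 23% of the way to its product bond order. On average the two forming bonds stand at 26% of their change in bond order, with a synchronicity of 0.87 at the transition state. The bonds of the old framework stand at a C8-N5 bond order of 1.27 at the transition state, a C3-C9 bond order of 2.38 and an N1-N5 bond order of 2.29. As to the look of the transition state, the blind forecast that the transition state would be early holds: this is an early transition state.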